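`CC(C)(C)[N+:7](=[CH2:2])[O-:4].FC(F)(F)[C:6]#[CH:8]>>CC(C)(C)[N:7]1[CH2:2][CH:8]=[C:6](C(F)(F)F)[O:4]1`

`CC(C)(C)[N+:7](=[CH2:2])[O-:4].C[C:6]#[CH:8]>>CC(C)(C)[N:7]1[CH2:2][CH:8]=[C:6](C)[O:4]1`

As drawn, from left to right, either reaction is a 1,3-dipolar cycloaddition of a nitrone to an alkyne.

The single change between the two structures is the group on C6: a trifluoromethyl group in the trifluoromethyl member, a methyl group in the methyl member. The nitrone is the same molecule in both reactions: N7 bears a tert-butyl group and a formal positive charge, is double-bonded to the methylene carbon C2 and single-bonded to O4, and O4 carries a formal negative charge. The partner is a terminal alkyne, with C6 and C8 joined by the triple bond; C8 bears a hydrogen atom and C6 bears the varied group. In both members two bonds form, C2-C8 and O4-C6, and these join the two ends of the nitrone's three-atom unit to the two alkyne carbons. As drawn, no bond breaks outright: C2-N7 drops to a single bond, and C8-C6 becomes a double bond. The varied group stands directly on a reacting atom, C6, which gains the new bond to O4. Each product is a neutral five-membered ring of N7, C2, C8, C6 and O4, with the varied group on the ring carbon C6.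

The zero of both barriers is the separated molecules; no structure is optimised anew for either level: the geometries are those of B3LYP-D3(BJ)/def2-SVP; a gap is called only where it is larger than 1.0 kcal/mol; every barrier below is an electronic energy in the gas phase.

At B3LYP/def2-SVP the calculation gives 9.8 kcal/mol for the trifluoromethyl member and 15.0 kcal/mol for the methyl member; the gap is 5.2 kcal/mol, and the lower barrier is the trifluoromethyl member's.

The barriers at B3LYP-D3(BJ)/def2-SVP are 2.9 kcal/mol for the trifluoromethyl member and 8.5 kcal/mol for the methyl member; the trifluoromethyl member's is the lower by 5.6 kcal/mol.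

Between B3LYP/def2-SVP and B3LYP-D3(BJ)/def2-SVP the two barriers move by -6.9 kcal/mol (the trifluoromethyl member) and -6.5 kcal/mol (the methyl member); taken as the methyl member's barrier less the trifluoromethyl member's, the gap is +5.2 kcal/mol at B3LYP/def2-SVP and +5.6 kcal/mol at B3LYP-D3(BJ)/def2-SVP, a move of 0.4 kcal/mol.

Among 334 counted pairs that 339 reactions of the class form, by size, the median move is 7.4 kcal/mol for a barrier and 0.6 kcal/mol for a gap, and eight gaps of ten move by 1.1 kcal/mol or less; the order that is called at B3LYP/def2-SVP, in 221 pairs, stands at B3LYP-D3(BJ)/def2-SVP in 190, is turned round in 2 and is too close to call in 29; this pair is one of those counted.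

As for a further pair of this class, the gap at B3LYP-D3(BJ)/def2-SVP is estimated as the gap at B3LYP/def2-SVP, plus or minus 1.1 kcal/mol in eight cases of ten; a barrier by itself moves by 7.4 kcal/mol in the median, at least twice as far as a gap (0.6 kcal/mol); none of these numbers says how accurate either level is.

This pair's own move of the gap, 0.4 kcal/mol, lies within the 1.1 kcal/mol that covers eight cases of ten; and the order stands: the lower barrier is the trifluoromethyl member's at B3LYP/def2-SVP and at B3LYP-D3(BJ)/def2-SVP.

How often such an estimate holds was counted on some computed cases of the class; for further cases it may hold less often.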